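The question: how high is the barrier of this step, and what does that word mean for one saddle point?

In the dipole `C[N-:6][N+:7]#[C:2]c1ccc([N+](=O)[O-])cc1`, C2 carries a para-nitrophenyl ring and N6 a methyl group, with N7 between them. In the alkyne `[CH:1]#[C:5]C`, C5 carries a methyl group and C1 a hydrogen. The reaction as drawn is `C[N-:6][N+:7]#[C:2]c1ccc([N+](=O)[O-])cc1.C[C:5]#[CH:1]>>C[n:6]1[n:7][c:2](-c2ccc([N+](=O)[O-])cc2)[c:5](C)[cH:1]1`. The bonds C2-C5 and N6-C1 form. A five-membered ring closes. The step drawn here, read from left to right, is a 1,3-dipolar cycloaddition of a nitrile imine to an alkyne.

The forecaster reasoned that the nitrophenyl ring on C2 would stabilise the dipole and lower its reactivity. The forecaster thought that the methyl on C5 would help the orbital interaction with the dipole. It reasoned that bonding methyl-bearing C5 to aryl-bearing C2 would raise the barrier further. The forecaster expected a very exothermic step since two new sigma bonds and a pyrazole ring would replace a high-energy dipole. It thought that lost conjugation with the aryl ring and the neighbouring methyl and aryl groups would temper this only slightly.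

What follows is electronic energy at ωB97M-V/def2-TZVP on geometries from B3LYP-D3(BJ)/def2-SVP in the gas phase wherever nothing else is named, with each barrier counted from the separated molecules. For the bare saddle point the calculation gives a barrier in electronic energy above the separated molecules at ωB97M-V/def2-TZVP//B3LYP-D3(BJ)/def2-SVP in the gas phase that comes to 8.1 kcal/mol. The blind forecast of 13.5 kcal/mol for the barrier in electronic energy above the separated molecules at ωB97M-V/def2-TZVP//B3LYP-D3(BJ)/def2-SVP in the gas phase lies 5.4 kcal/mol over the calculated value.

Next comes a barrier in electronic energy with zero-point energy above the separated molecules at ωB97M-V/def2-TZVP//B3LYP-D3(BJ)/def2-SVP in the gas phase that comes to 9.1 kcal/mol. Then stands a barrier in enthalpy above the separated molecules at ωB97M-V/def2-TZVP//B3LYP-D3(BJ)/def2-SVP in the gas phase that comes to 8.5 kcal/mol. The free energy of activation is the difference in Gibbs energy between the transition state and the reactants in their standard state, the quantity that enters the rate constant. The first such number is a barrier in free energy (harmonic, 1 atm) above the separated molecules at ωB97M-V/def2-TZVP//B3LYP-D3(BJ)/def2-SVP in the gas phase that comes to 20.6 kcal/mol. The treatment of the soft vibrations brings a barrier in free energy (low modes after Grimme, 1 atm) above the separated molecules at ωB97M-V/def2-TZVP//B3LYP-D3(BJ)/def2-SVP in the gas phase that comes to 21.0 kcal/mol. The change of standard state brings a barrier in free energy (harmonic, 1 M) above the separated molecules at ωB97M-V/def2-TZVP//B3LYP-D3(BJ)/def2-SVP in the gas phase that comes to 18.7 kcal/mol and a barrier in free energy (low modes after Grimme, 1 M) above the separated molecules at ωB97M-V/def2-TZVP//B3LYP-D3(BJ)/def2-SVP in the gas phase that comes to 19.1 kcal/mol.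

Turning to the method, on the geometries optimised at B3LYP-D3(BJ)/def2-SVP, the saddle point's and those of the minima on both sides, the barrier in electronic energy above the separated molecules in the gas phase comes to 6.2 kcal/mol at B3LYP-D3(BJ)/def2-SVP, 11.7 kcal/mol at B3LYP/6-31G(d), 9.1 kcal/mol at M06-2X/6-311+G(d,p), 8.1 kcal/mol at ωB97X-D/def2-SVP and 8.1 kcal/mol at ωB97M-V/def2-TZVP. In electronic energy in the gas phase, the change from B3LYP-D3(BJ)/def2-SVP to B3LYP/6-31G(d)//B3LYP-D3(BJ)/def2-SVP raises the barrier, counted from the separated molecules, by 5.5 kcal/mol. In the same way, in electronic energy in the gas phase, the change from B3LYP-D3(BJ)/def2-SVP to M06-2X/6-311+G(d,p)//B3LYP-D3(BJ)/def2-SVP raises the barrier, counted from the separated molecules, by 2.9 kcal/mol. Likewise, in electronic energy in the gas phase, the change from B3LYP-D3(BJ)/def2-SVP to ωB97X-D/def2-SVP//B3LYP-D3(BJ)/def2-SVP raises the barrier, counted from the separated molecules, by 1.9 kcal/mol.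

Continuum models of the solvent come last. Going from the gas phase to a conductor-like polarizable continuum model of toluene at B3LYP-D3(BJ)/def2-SVP, in electronic energy, raises the barrier, counted from the separated molecules, by 1.2 kcal/mol, and going from the gas phase to the SMD (solvation model based on density) continuum model of toluene at B3LYP-D3(BJ)/def2-SVP, in electronic energy, raises the barrier, counted from the separated molecules, by 1.4 kcal/mol. Going from the gas phase to a conductor-like polarizable continuum model of acetonitrile at B3LYP-D3(BJ)/def2-SVP, in electronic energy, raises the barrier, counted from the separated molecules, by 2.3 kcal/mol, and going from the gas phase to the SMD (solvation model based on density) continuum model of acetonitrile at B3LYP-D3(BJ)/def2-SVP, in electronic energy, raises the barrier, counted from the separated molecules, by 2.1 kcal/mol.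

The step ends in the pyrazole. The path has a -108.1 kcal/mol reaction energy in electronic energy between the minima at the two ends of the path at ωB97M-V/def2-TZVP//B3LYP-D3(BJ)/def2-SVP in the gas phase. The geometry method has a -104.0 kcal/mol reaction energy in electronic energy between the minima at the two ends of the path at B3LYP-D3(BJ)/def2-SVP in the gas phase. The separated partners have a -114.3 kcal/mol reaction energy in electronic energy between the separate, relaxed molecules of the two sides at ωB97M-V/def2-TZVP//B3LYP-D3(BJ)/def2-SVP in the gas phase. The blind forecast of -73.0 kcal/mol for the reaction energy in electronic energy between the separate, relaxed molecules of the two sides at ωB97M-V/def2-TZVP//B3LYP-D3(BJ)/def2-SVP in the gas phase lies 41.3 kcal/mol over the calculated value.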